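The question is how high the barrier of the step `C[C:2]1(C)[CH2:6][N:5](c2cccc(Cl)c2)[C:8]1=O>>C[C:2](C)=[CH2:6].O=[C:8]=[N:5]c1cccc(Cl)c1` stands, and how its number changes with the way it is quoted. Bonds C2-C8 and C6-N5 have to break, and no bond forms between atoms that start apart. C2-C6 rises to a double bond, and N5-C8 rises to a double bond. The reactant `C[C:2]1(C)[CH2:6][N:5](c2cccc(Cl)c2)[C:8]1=O` holds a four-membered ring. C2 carries the two methyl groups, C8 the carbonyl oxygen and N5 the chlorophenyl group. Breaking C2-C8 and C6-N5 hands over the alkene `C=C(C)C` and the isocyanate `O=C=Nc1cccc(Cl)c1`. As drawn, from left to right, this step is a [2+2] cycloreversion of a beta-lactam to an alkene and an isocyanate.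

How high is the saddle point on the way to these two molecules, and how does its height vary with the kind of energy, with the level and with the medium? Unless something else is named, an energy here is an electronic energy at ωB97M-V/def2-TZVP on geometries from B3LYP-D3(BJ)/def2-SVP in the gas phase and a barrier is counted from the reactant at its lowest located minimum. For this step the calculation finds a 60.3 kcal/mol barrier at ωB97M-V/def2-TZVP//B3LYP-D3(BJ)/def2-SVP in the gas phase, in electronic energy, above the reactant at its lowest located minimum.

The kinds of energy now come in turn, starting from that bare value. With zero-point energy included, the step shows a 57.1 kcal/mol barrier at ωB97M-V/def2-TZVP//B3LYP-D3(BJ)/def2-SVP in the gas phase, in electronic energy with zero-point energy, above the reactant at its lowest located minimum. The enthalpy of activation is the difference in enthalpy between the saddle point and the reactant minimum. Expressed that way, the step has a 57.5 kcal/mol barrier at ωB97M-V/def2-TZVP//B3LYP-D3(BJ)/def2-SVP in the gas phase, in enthalpy, above the reactant at its lowest located minimum. The harmonic treatment of free energy gives a 55.9 kcal/mol barrier at ωB97M-V/def2-TZVP//B3LYP-D3(BJ)/def2-SVP in the gas phase, in free energy (harmonic, 1 atm), above the reactant at its lowest located minimum, and the other standard state gives a 55.9 kcal/mol barrier at ωB97M-V/def2-TZVP//B3LYP-D3(BJ)/def2-SVP in the gas phase, in free energy (harmonic, 1 M), above the reactant at its lowest located minimum. Treating the low modes after Grimme gives a 56.6 kcal/mol barrier at ωB97M-V/def2-TZVP//B3LYP-D3(BJ)/def2-SVP in the gas phase, in free energy (low modes after Grimme, 1 atm), above the reactant at its lowest located minimum, and the other standard state then gives a 56.6 kcal/mol barrier at ωB97M-V/def2-TZVP//B3LYP-D3(BJ)/def2-SVP in the gas phase, in free energy (low modes after Grimme, 1 M), above the reactant at its lowest located minimum.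

The next variable is the level, on unchanged geometries. The barrier in electronic energy above the reactant at its lowest located minimum in the gas phase, always with the saddle point and the minima on both sides as optimised at B3LYP-D3(BJ)/def2-SVP, comes to 57.5 kcal/mol at B3LYP-D3(BJ)/def2-SVP, 55.1 kcal/mol at B3LYP-D3(BJ)/6-31G(d), 60.2 kcal/mol at M06-2X/def2-TZVP and 60.3 kcal/mol at ωB97M-V/def2-TZVP. Against the level of the geometries, in electronic energy in the gas phase, the change from B3LYP-D3(BJ)/def2-SVP to B3LYP-D3(BJ)/6-31G(d)//B3LYP-D3(BJ)/def2-SVP lowers the barrier, counted from the reactant at its lowest located minimum, by 2.4 kcal/mol. On the same comparison, in electronic energy in the gas phase, the change from B3LYP-D3(BJ)/def2-SVP to M06-2X/def2-TZVP//B3LYP-D3(BJ)/def2-SVP raises the barrier, counted from the reactant at its lowest located minimum, by 2.7 kcal/mol.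

The last variable is the surrounding medium, with two continuum models for each of two solvents. The barrier, counted from the reactant at its lowest located minimum, moves by 0.0 kcal/mol on the way from the gas phase into a conductor-like polarizable continuum model of acetonitrile, at B3LYP-D3(BJ)/def2-SVP, in electronic energy: the two values count as about the same. The second model of that solvent comes next: the barrier, counted from the reactant at its lowest located minimum, moves by 0.3 kcal/mol on the way from the gas phase into the SMD (solvation model based on density) continuum model of acetonitrile, at B3LYP-D3(BJ)/def2-SVP, in electronic energy: the two values count as about the same. Then comes the other solvent: the barrier, counted from the reactant at its lowest located minimum, moves by 0.0 kcal/mol on the way from the gas phase into a conductor-like polarizable continuum model of toluene, at B3LYP-D3(BJ)/def2-SVP, in electronic energy: the two values count as about the same. Its second model completes the set: the barrier, counted from the reactant at its lowest located minimum, moves by 0.6 kcal/mol on the way from the gas phase into the SMD (solvation model based on density) continuum model of toluene, at B3LYP-D3(BJ)/def2-SVP, in electronic energy: the two values count as about the same.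

Where does the step lead? The path ends with a reaction energy of 13.7 kcal/mol at B3LYP-D3(BJ)/def2-SVP in the gas phase, in electronic energy, between the minima at the two ends of the path. The step also shows a reaction energy of 15.3 kcal/mol at ωB97M-V/def2-TZVP//B3LYP-D3(BJ)/def2-SVP in the gas phase, in electronic energy, between the minima at the two ends of the path.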